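`COC(=O)C[C:6]#[N+:4][S-:3].c1cc([CH:2]=[CH2:8])co1`

The group that varies stands directly on C6, one end of a bond that forms. C6 is triple-bonded to N4, and N4 carries the terminal S3. In `COC(=O)C[C:6]#[N+:4][S-:3]` C6 bears a (methoxycarbonyl)methyl group; in `CCC[C:6]#[N+:4][S-:3]` it bears a propyl chain. Either way the atom attached to C6 is a saturated carbon, and in the first member that carbon holds the ester group. The partner is the same in both, `[CH2:8]=[CH:2]c1ccoc1`: its C2 carries the furan ring and its C8 is the terminal methylene. C6-C8 and S3-C2 form, and a ring closes through C6, N4, S3, C2 and C8.

What should a group at this position do to the barrier? The forecaster reasoned that the methylene would insulate the ester from the pi system of the dipole that C6, N4 and S3 make up. Only an inductive pull should remain. With the furan partner as donor and the dipole as acceptor, that pull should help a little by lowering the dipole's empty orbital. The same pull should also weaken the dipole's own role as donor. The forecaster judged that these remote effects would nearly cancel. It concluded that the two barriers would be effectively the same, with a residual gap between them.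

What follows is electronic energy at ωB97M-V/def2-TZVP on geometries from B3LYP-D3(BJ)/def2-SVP in the gas phase wherever nothing else is named, with each barrier counted from the separated molecules. The blind forecast that the two barriers would come out about the same does not hold: the barrier in electronic energy above the separated molecules at ωB97M-V/def2-TZVP//B3LYP-D3(BJ)/def2-SVP in the gas phase for the (methoxycarbonyl)methyl member, 7.7 kcal/mol, is lower than that for the propyl member, 9.5 kcal/mol. As for the size of the gap, the blind forecast of 0.6 kcal/mol for the gap between the two barriers in electronic energy above the separated molecules at ωB97M-V/def2-TZVP//B3LYP-D3(BJ)/def2-SVP in the gas phase came out 1.2 kcal/mol too small. In the calculation, the barrier in electronic energy above the separated molecules at ωB97M-V/def2-TZVP//B3LYP-D3(BJ)/def2-SVP in the gas phase of the propyl member lies 1.8 kcal/mol above that of the (methoxycarbonyl)methyl member.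

What do the two transition states look like? The bond orders are of Wiberg's kind, in the IAO basis, at B3LYP-D3(BJ)/def2-SVP. The transition state is early in both members. How long is C6-C8, the new bond at the carbon that bears the group? The optimised structures have 2.17 Å for C6-C8 and 3.03 Å for S3-C2 at the transition state of the (methoxycarbonyl)methyl member, and 2.18 Å for C6-C8 and 2.93 Å for S3-C2 at the transition state of the propyl member. Across the pair, the two members are about the same in the C6-C8 distance, the share of its change in bond order that C6-C8 has made and the share of its change in bond order that S3-C2 has made, all at the transition state.

Where does the step end? The reaction energy in electronic energy between the separate, relaxed molecules of the two sides at ωB97M-V/def2-TZVP//B3LYP-D3(BJ)/def2-SVP in the gas phase for the (methoxycarbonyl)methyl member, -53.8 kcal/mol, is lower than that for the propyl member, -48.4 kcal/mol. A second look at the two barriers comes from the energies of the optimised geometries themselves: the barrier in electronic energy above the separated molecules at B3LYP-D3(BJ)/def2-SVP in the gas phase for the propyl member, 3.7 kcal/mol, is higher than that for the (methoxycarbonyl)methyl member, 0.5 kcal/mol.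

How long is S3-C2, the new bond at the sulfur end of the dipole? S3-C2 at the transition state of the (methoxycarbonyl)methyl member, 3.03 Å, is longer than that bond at the transition state of the propyl member, 2.93 Å. Which way does the S3-C2 distance at the transition state go with the barrier in this pair?

In this pair the lower barrier in electronic energy above the separated molecules at ωB97M-V/def2-TZVP//B3LYP-D3(BJ)/def2-SVP in the gas phase goes with the longer S3-C2 distance at the transition state.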